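Amino and hydroxyl groups sit on the two ends of a carbon-carbon double bond in this step, and the carbon next to the amino end carries a methylene group and an imine group: `[H]/N=[CH:4]\[C:6](=C)/[C:1](N)=[CH:9]\O>>[H]/N=[CH:4]\[CH:9](O)[C:1](N)=[C:6]=C`. Steps of two public data sets, computed anew, with the same pattern of forming, breaking and order-changing bonds between the same elements make up its class.

The reactant is an open chain with three double bonds as drawn: one between C1 and C9, one from C6 to its methylene carbon, and one in the imine, from C4 to its nitrogen. C1 bears the amino group and is joined to C6 by a single bond. C9 bears the hydroxyl group and one hydrogen. C6 has three carbon neighbours: C1, C4 and the methylene carbon. C4 is the imine carbon, with one hydrogen on it and a nitrogen that carries a hydrogen of its own. The four labelled carbons lie in a row, C4 joined to C6, C6 to C1 and C1 to C9, and C4 and C9 share no bond in the reactant.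

In this step C9-C4 forms and C6-C4 breaks, so the imine carbon changes its carbon partner from C6 to C9 and keeps its hydrogen and its nitrogen. C1-C6 rises to a double bond and C1-C9 drops to a single bond. At the saddle point C1, C4, C6 and C9 form a ring of four atoms. The product is an allene: C6 is now the middle carbon, with double bonds to C1 and to the methylene carbon, and the amino group stays on C1. C9 is now a saturated carbon, bearing the hydroxyl group, its hydrogen, C1 and C4.

Geometries from B3LYP-D3(BJ)/def2-SVP; on them electronic energies in the gas phase, barriers from the minimum at the reactant end of the path. This step's barrier is 83.1 kcal/mol at B3LYP/def2-SVP and 83.2 kcal/mol at B3LYP-D3(BJ)/def2-SVP: it moves by +0.1 kcal/mol. The class's own record, 808 steps computed alike: a median move of -0.4 kcal/mol, eight of ten from -1.4 kcal/mol to +0.4 kcal/mol: this step lies inside that span. A small median move, -0.4 kcal/mol: what counts on a next step of this class computed alike is the allowance, 1.0 kcal/mol around the barrier at B3LYP/def2-SVP with the median added: it held in eight of ten or more of these steps. On this step itself 83.1 kcal/mol with the median added gives 82.7 kcal/mol, 0.5 kcal/mol from the 83.2 kcal/mol at B3LYP-D3(BJ)/def2-SVP: within that allowance; with nothing added the two barriers lie 0.1 kcal/mol apart; this step is one of the 808 steps counted.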